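Let us put the two structures on the board, `C[C@H]1NC/[C:3]1=[N:7]\[OH:2]` on the left and `C[C@H]1NC[C+:3]1[NH:7][O-:2]` on the right, and begin where the forecaster began. The forecaster thought of a hydrogen shift between neighbours: H2 sits on O2, and O2 is bonded directly to N7, the atom that receives it. To the forecaster the cation drawn at C3 was only one way of writing the product, and it reasoned that the carbon-nitrogen bond would keep double-bond character while the negative charge stays on oxygen. The electronic change, in the forecaster's view, would be small.

The path was another matter to the forecaster. It reasoned that H2 would have to cross the nitrogen-oxygen bond in a tight triangle of O2, N7 and H2. Both bonds to H2 were expected to be stretched there, with angles at hydrogen that should be bent away from linear. The forecaster argued that a hydrogen in such a place could form no good bridging bond, and that the lone pairs on N7 and O2 would be pushed into each other's space. From this it expected a costly climb, of the kind it thought usual for an unassisted shift of this sort. The forecaster judged that the four-membered ring and the methyl group would give no real help. The forecaster assumed that the triangle would pin H2 close to a symmetric bridging position, so the transition state should be central, with the two bonds to H2 expected at almost equal lengths.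

Now we read what must happen off the drawing. O2-H2 breaks and N7-H2 forms, C3-N7 drops from a double to a single bond as drawn, and nothing else in the skeleton is redrawn apart from the charges at C3 and O2. On the course of the reaction, the path has a single stage. The saddle point carries a single imaginary frequency of 1895i cm-1, and we can ask what moves in that mode: O2-H2 makes up 75% of the stretching of the two forming and breaking bonds in the imaginary mode, and N7-H2 makes up 25% of the stretching of the two forming and breaking bonds in the imaginary mode.

We take the geometry bond by bond, starting with the bond that is being made. The optimised saddle point has an N7-H2 distance of 1.12 Å at the transition state, against an N7-H2 distance of 1.04 Å at the product end of the path. The blind forecast of 1.25 Å for N7-H2 at the transition state was 0.13 Å too long, which counts as a hit. Then the bond that is being given up: we start from an O2-H2 distance of 0.97 Å at the reactant end of the path and arrive at an O2-H2 distance of 1.30 Å at the transition state. For this length, the forecast of 1.28 Å for O2-H2 was 0.02 Å too short, which counts as a hit.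

Lengths alone do not tell us how much bonding is left, and for that we need a convention: the charges are IAO charges and the bond orders are of Wiberg's kind, in the IAO basis, at B3LYP-D3(BJ)/def2-SVP. In these terms the computed saddle point shows an N7-H2 bond order of 0.55 at the transition state and an O2-H2 bond order of 0.27. The carbon-nitrogen bond next to them stands at a C3-N7 bond order of 1.72. We can also follow the charges across the triangle. Oxygen goes from O2 with a charge of -0.42 e at the reactant end of the path to O2 with a charge of -0.55 e at the transition state. Nitrogen goes from N7 with a charge of -0.12 e at the reactant end of the path to N7 with a charge of -0.05 e at the transition state, and the travelling hydrogen from H2 with a charge of 0.37 e at the reactant end of the path to H2 with a charge of 0.39 e at the transition state.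

How far along is each bond, measured against its own end point? N7-H2 has covered 65% of the way to its product bond order, and O2-H2 has covered 75% of the way to its product bond order. Over the pair, on average the two forming and breaking bonds stand at 70% of their change in bond order. That brings us to where the saddle point lies on the path: the blind forecast that the transition state would be central does not hold: the transition state is late.

The energies remain, and a word on bookkeeping comes before them: unless something else is named, an energy here is an electronic energy at M06-2X/def2-TZVP on geometries from B3LYP-D3(BJ)/def2-SVP in the gas phase, and a barrier is counted from the minimum at the reactant end of the path. Between the two tautomers the calculation finds a reaction energy of 15.3 kcal/mol in electronic energy between the minima at the two ends of the path at M06-2X/def2-TZVP//B3LYP-D3(BJ)/def2-SVP in the gas phase. The climb to the triangle comes out as a barrier of 58.6 kcal/mol in electronic energy above the minimum at the reactant end of the path at M06-2X/def2-TZVP//B3LYP-D3(BJ)/def2-SVP in the gas phase. The blind forecast of 52.0 kcal/mol for the barrier in electronic energy above the minimum at the reactant end of the path at M06-2X/def2-TZVP//B3LYP-D3(BJ)/def2-SVP in the gas phase was 6.6 kcal/mol too low.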